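The bonds to be made and broken can be read from `CCOC(=O)[C:6]#[N+:8][O-:3].C1[CH:5]=[CH:9]1>>CCOC(=O)[C:6]1=[N:8][O:3][C@H:9]2C[C@@H:5]12`. C6-C5 and O3-C9 form, and these are the two new sigma bonds of the step. No bond has to break outright: C6-N8 drops to a double bond, and C5-C9 drops to a single bond. Each of these two bonds gives up one pi bond. One reactant is a nitrile oxide: C6 bears the ethyl ester group and is triply bonded to N8, and N8 is bonded to O3. N8 carries a formal positive charge and O3 a formal negative charge. The other reactant is cyclopropene, a ring of three carbons: C5 and C9 are joined by the double bond, each bears one hydrogen, and each is bonded to the unlabelled methylene carbon. C6 and O3 are the ends of the chain of three atoms, and these two ends take up the new bonds, C6 to C5 and O3 to C9. C5 and C9 are equivalent as drawn, so pairing C6 with C9 gives the same connectivity. At the saddle point the reacting atoms C6, N8, O3, C9 and C5 form a ring of five atoms. The product as drawn contains a five-membered ring in the sequence C6, N8, O3, C9, C5. C6 keeps the ester group and has a double bond to N8, O3 stands between N8 and C9, and N8 and O3 no longer carry formal charges. The methylene carbon is still bonded to C5 and C9, so a three-membered ring remains, fused to the five-membered ring through the bond between C5 and C9. How high is the barrier to this ring closure?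

Energies are electronic, at B3LYP-D3(BJ)/def2-SVP; the barrier is counted from the complex of the two partners; each number in a solvent rests on single points at the gas-phase geometries and is set against the gas phase; 0.5 kcal/mol or less counts as about the same. For this cycloaddition the calculation gives a barrier of 8.3 kcal/mol in the gas phase. In acetonitrile the conductor-like model raises the barrier by 0.4 kcal/mol and SMD raises it by 0.8 kcal/mol: the first counts as about the same as in the gas phase. In toluene the conductor-like model raises the barrier by 0.2 kcal/mol and SMD raises it by 0.8 kcal/mol: the first counts as about the same as in the gas phase. In the conductor-like model the barrier comes out about the same in acetonitrile and in toluene: 0.2 kcal/mol apart. Charges are IAO charges. The labelled atoms are C6, N8 and O3 of the nitrile oxide unit and C5 and C9 of the cyclopropene ring, and at them C6-C5 and O3-C9 form, C6-N8 drops to a double bond and C5-C9 drops to a single bond. Signs aside, the labelled atoms bear 0.13 e less charge at the transition state than at the reactant end of the path. Of every 100 steps computed alike whose labelled atoms bear over 0.10 e less charge, signs aside, at the transition state, acetonitrile in the conductor-like model lowers the barrier in 31, leaves it about the same in 36 and raises it in 33: this step is one of the 36 with about the same barrier; in SMD acetonitrile raises this step's barrier.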